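How high is the barrier of this step, and is it one single number?

Let us read the drawing before any energy: `C1CC1[C:8]([CH:5]=[CH2:4])=[CH2:9].CO/[CH:7]=[CH:3]/C#N>>CO[C@@H:7]1[CH2:9][C:8](C2CC2)=[CH:5][CH2:4][C@H:3]1C#N`. In one molecule C8 bears the cyclopropyl ring and is bonded to C5 and C9, and C5 is bonded to C4. In the other molecule C7 bears the methoxy group and C3 bears the cyano group. Bonds C4-C3 and C9-C7 form, and the product holds a six-membered ring. C5-C8 rises to a double bond. C4-C5, C8-C9 and C3-C7 each drop to a single bond.

As drawn, from left to right, this step is a Diels-Alder reaction.

Now for what one would expect from the structures alone. The forecaster reasoned that the cyano group on C3 should withdraw electron density. It expected the methoxy group on C7 to donate electron density. The forecaster judged that these two effects would partly cancel. The cyclopropyl group on C8 should act as a mild donor to the diene. The forecaster inferred a value for the barrier from that balance. For the energy of the whole step, the forecaster reasoned that trading two pi bonds for two sigma bonds would release a great deal of energy. It expected the lost push-pull conjugation of the cyano and methoxy alkene to moderate that release slightly.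

Now we need the terms of the count: unless something else is named, barriers are counted from the separated molecules and given in electronic energy, in the gas phase, at ωB97M-V/def2-TZVP//B3LYP-D3(BJ)/def2-SVP. The calculation gives a barrier of 24.3 kcal/mol at ωB97M-V/def2-TZVP//B3LYP-D3(BJ)/def2-SVP in the gas phase, in electronic energy, above the separated molecules. The blind forecast of 22.5 kcal/mol for the barrier in electronic energy above the separated molecules at ωB97M-V/def2-TZVP//B3LYP-D3(BJ)/def2-SVP in the gas phase turned out 1.8 kcal/mol too low, which counts as a hit.

That is one number for one saddle point, and the same optimised structures can be evaluated with other methods. The barrier in electronic energy above the separated molecules in the gas phase, always with the saddle point and the minima on both sides as optimised at B3LYP-D3(BJ)/def2-SVP, comes to 17.5 kcal/mol at B3LYP-D3(BJ)/def2-SVP, 21.2 kcal/mol at M06-2X/6-311+G(d,p), 23.1 kcal/mol at M06-2X/def2-TZVP, 18.5 kcal/mol at PBE0-D3(BJ)/def2-TZVP and 24.3 kcal/mol at ωB97M-V/def2-TZVP. Each shift below starts from the level of the geometry. From B3LYP-D3(BJ)/def2-SVP to M06-2X/6-311+G(d,p)//B3LYP-D3(BJ)/def2-SVP the barrier, counted from the separated molecules, rises by 3.7 kcal/mol; both barriers are in electronic energy in the gas phase. From B3LYP-D3(BJ)/def2-SVP to M06-2X/def2-TZVP//B3LYP-D3(BJ)/def2-SVP the barrier, counted from the separated molecules, rises by 5.6 kcal/mol; both barriers are in electronic energy in the gas phase. From B3LYP-D3(BJ)/def2-SVP to PBE0-D3(BJ)/def2-TZVP//B3LYP-D3(BJ)/def2-SVP the barrier, counted from the separated molecules, moves by 1.0 kcal/mol: the two values count as about the same; both barriers are in electronic energy in the gas phase.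

Where does the step lead? The calculation reports a -41.9 kcal/mol reaction energy at ωB97M-V/def2-TZVP//B3LYP-D3(BJ)/def2-SVP in the gas phase, in electronic energy, between the separate, relaxed molecules of the two sides. The blind forecast of -39.0 kcal/mol for the reaction energy in electronic energy between the separate, relaxed molecules of the two sides at ωB97M-V/def2-TZVP//B3LYP-D3(BJ)/def2-SVP in the gas phase turned out 2.9 kcal/mol too high. The path shows a -33.6 kcal/mol reaction energy at ωB97M-V/def2-TZVP//B3LYP-D3(BJ)/def2-SVP in the gas phase, in electronic energy, between the minima at the two ends of the path. The same path has a -29.2 kcal/mol reaction energy at B3LYP-D3(BJ)/def2-SVP in the gas phase, in electronic energy, between the minima at the two ends of the path.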